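`CC(C)(C)c1ccc(-[c:1]2[n:7][s:5][c:6](=O)[o:4]2)o1>>CC(C)(C)c1ccc([C:1]#[N+:7][S-:5])o1.O=[C:6]=[O:4]`

`O=[c:6]1[o:4][c:1](-c2ccc(-c3cc(F)cc(F)c3)o2)[n:7][s:5]1>>O=[C:6]=[O:4].Fc1cc(F)cc(-c2ccc([C:1]#[N+:7][S-:5])o2)c1`

The two reactions drawn here belong to one class: read from left to right, each is a loss of carbon dioxide from a 1,3,4-oxathiazol-2-one to a nitrile sulfide.

The single change between the two structures is one group: the tert-butyl member carries a tert-butyl group at the position where the 3,5-difluorophenyl member carries a 3,5-difluorophenyl group. The tert-butyl group is a carbon bearing three methyl groups. The 3,5-difluorophenyl group is a benzene ring with a fluorine atom at each of the two meta positions relative to its bond to the furan. Each reactant is built on a furan, and two carbons of that furan are bonded to its ring oxygen. One of these carbons carries the changed group. The other carries a five-membered heterocycle with two carbons, a nitrogen, a sulfur and an oxygen in the ring and a carbonyl oxygen outside it. In both members the heterocycle runs from C1 through N7, S5, C6 and O4 back to C1; C1 is bonded to the furan, and C6 bears the carbonyl oxygen. Two bonds break, C1-O4 and S5-C6. C1-N7 rises to a triple bond, and C6-O4 rises to a double bond. The changed group stands on no atom that loses a bond and next to none: between its furan carbon and C1 lie the furan oxygen and the other furan carbon. The products are carbon dioxide, made up of C6, O4 and the carbonyl oxygen, and the nitrile sulfide, whose furan ends in the chain C1, N7, S5, with a formal positive charge on N7 and a formal negative charge on S5.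

Gaps of 1.0 kcal/mol or less are left uncalled; the energies in both media rest on the geometries optimised in the gas phase; the two barriers have the same kind of zero: the reactant at its lowest located minimum; the barriers are given in electronic energy, all of them at B3LYP-D3(BJ)/def2-SVP.

In the gas phase the barrier is 34.7 kcal/mol for the tert-butyl member and 35.4 kcal/mol for the 3,5-difluorophenyl member; the gap, 0.7 kcal/mol, is too close to call.

The barriers in a conductor-like polarizable continuum model of acetonitrile are 33.4 kcal/mol for the tert-butyl member and 35.4 kcal/mol for the 3,5-difluorophenyl member, a gap of 2.0 kcal/mol with the tert-butyl member as the lower.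

Between the gas phase and the conductor-like model of acetonitrile the two barriers move by -1.3 kcal/mol (the tert-butyl member) and 0.0 kcal/mol (the 3,5-difluorophenyl member); with its sign, as the 3,5-difluorophenyl member's barrier less the tert-butyl member's, the gap reads +0.7 kcal/mol and then +2.0 kcal/mol: a move of 1.3 kcal/mol.

For the 189 pairs counted in this class, which 157 reactions make up, a gap moves by 0.5 kcal/mol in the median where a barrier moves by 1.1 kcal/mol (sizes alone), and by 1.3 kcal/mol or less in eight pairs of ten; where the gap is called in the gas phase, in 73 pairs, the order holds in the conductor-like model of acetonitrile in 51, turns in none and is too close to call in 22; the count takes in this pair too.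

For a further pair of this class, what the gap is in the gas phase serves as the estimate in the conductor-like model of acetonitrile, and eight of ten stay within 1.3 kcal/mol of that; the barriers themselves move at least twice as far: 1.1 kcal/mol in the median against 0.5 kcal/mol; these numbers are on the change of medium alone, not on how true the continuum model is.

This pair's own move of the gap, 1.3 kcal/mol, lies within the 1.3 kcal/mol that covers eight cases of ten; in the gas phase the two are too close to call; in the conductor-like model of acetonitrile the tert-butyl member has the lower barrier.

How often such an estimate holds was counted on some computed cases of the class; for further cases it may hold less often.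

On the same geometries the more reliable ωB97M-V/def2-TZVP gives gas-phase barriers of 42.1 kcal/mol for the tert-butyl member and 43.9 kcal/mol for the 3,5-difluorophenyl member. By those values the tert-butyl member has the lower barrier.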